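The reactant `C/[N:6]=[C:5](/C)[N:8]=[C:2]=O` is a chain of four reacting atoms. N6 bears a methyl group and is drawn with a double bond to C5. C5 bears a second methyl group and is singly bonded to N8. N8 is doubly bonded to C2, and C2 carries the terminal oxygen of the isocyanate group. The product `C[N:6]1[N:8]2[C:2](=O)[C@@:5]12C` holds two three-membered rings that share the edge between C5 and N8. One ring contains N6, N8 and C5, the other contains N8, C2 and C5, with the carbonyl oxygen still on C2. Two bonds must therefore be made. C5-C2 forms. N8-N6 forms. In the drawn structures C5-N6 drops to a single bond, and N8-C2 drops to a single bond. The reacting atoms form a ring of four atoms at the transition state.

What would one expect from these structures alone? The forecaster reasoned that the lone pair on N6 lends C5 nucleophilic character (a mistake, since an imine carbon such as C5 is electrophilic) and that C2 is the electrophile of the chain. It reasoned that the carbon-carbon bond should therefore develop ahead of the nitrogen-nitrogen bond. The forecaster pictured a transition state followed by a second phase in which the nitrogen-nitrogen contact would tighten, so it expected a path in two stages. The forecaster judged the product to lie well above the reactant in energy, so it expected a late transition state. The forecaster argued that two small rings are built and that the conjugation of the chain would be lost, so it expected a very costly step and named a figure for the barrier.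

Two conventions are needed for following the path. For the energies, barriers are counted from the minimum at the reactant end of the path; unless something else is named they are given in electronic energy, in the gas phase, at B3LYP-D3(BJ)/def2-SVP. For the bonding, by bond order is meant the Wiberg bond order in the IAO basis, by charge the IAO charge.

The place to look at the reactant end is the pair of contacts that are to become bonds. 1% into the stretch of the path in which the bonds change, the electronic energy at B3LYP-D3(BJ)/def2-SVP in the gas phase stands at 20.4 kcal/mol above the minimum at the reactant end of the path; C5-C2 is 2.09 Å long (bond order 0.07), N8-N6 is 2.37 Å long (0.11). The next thing to look at is the top of the profile and the cost of reaching it. The calculation gives a barrier of 99.4 kcal/mol in electronic energy above the minimum at the reactant end of the path at B3LYP-D3(BJ)/def2-SVP in the gas phase. A second treatment on the same geometries gives a barrier of 94.0 kcal/mol in electronic energy above the minimum at the reactant end of the path at ωB97M-V/def2-TZVP//B3LYP-D3(BJ)/def2-SVP in the gas phase. On the height, the blind forecast of 55.0 kcal/mol for the barrier in electronic energy above the minimum at the reactant end of the path at B3LYP-D3(BJ)/def2-SVP in the gas phase came out 44.4 kcal/mol too low.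

Where does this top lie among the bond changes? On that question, the blind forecast that the transition state would be late holds: judged by how far the bond changes have come, the transition state is late. Do the two new bonds develop in one go or one after the other? On the sequence, the forecast that C5-C2 would change before N8-N6 along the path holds: along the path N8-N6 lags behind C5-C2. On the form of the profile, the forecast that the path would run in two stages does not hold: the path has a single stage.

What remains is the product end of the stretch, where both three-membered rings can be inspected through the same two contacts. 97% into the stretch of the path in which the bonds change, the electronic energy at B3LYP-D3(BJ)/def2-SVP in the gas phase stands at 87.7 kcal/mol above the minimum at the reactant end of the path; C5-C2 is 1.47 Å long (bond order 0.93), N8-N6 is 1.65 Å long (0.81).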